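The question: which bonds change in the step `C[C:6](=O)[CH2:5]O[C:9](=O)[OH:1]>>O=[C:9]1O[CH2:5]1.C[C:6](=O)[OH:1]`, how does its barrier depend on the method of calculation, and what is to be allowed for on a next step of its class? In `C[C:6](=O)[CH2:5]O[C:9](=O)[OH:1]` a methyl group and a carbonyl oxygen sit on C6, next to the methylene carbon C5, while C9 carries a carbonyl oxygen and the hydroxyl oxygen O1. In this step, as in every member of its class, a carbon-carbon bond forms, a carbon-oxygen bond forms, a carbon-carbon bond breaks and a carbon-oxygen bond breaks; the members are steps that start from one molecule, all from two public data sets and recomputed here. In the steps of one class the same bonds change and the same ones share an atom; the members have at most 10 non-hydrogen atoms. The oxygen on C5 links that carbon to C9, and the reactant is an open chain with a ketone at one end and a hydroxyl-bearing carbonate group at the other. C5-C6 breaks, which parts the ketone carbon from the methylene carbon. C9-O1 breaks, which takes the hydroxyl oxygen off the carbonate carbon. C6-O1 forms, and the former ketone carbon now bears the hydroxyl group beside its methyl group and carbonyl oxygen: this product is acetic acid, `C[C:6](=O)[OH:1]`. C5-C9 forms and closes a ring of three atoms with the linking oxygen: this product is the lactone `O=[C:9]1[CH2:5]O1`, in which C9 bears the carbonyl oxygen and C5 two hydrogens. At the saddle point the reacting atoms C5, C6, O1 and C9 form a ring of four atoms. The geometries come from B3LYP-D3(BJ)/def2-SVP; the barriers, electronic energies in the gas phase, count from the minimum at the reactant end of the path. -0.6 kcal/mol: by so much this step's barrier moves from M06-2X/def2-TZVP, 97.1 kcal/mol, to ωB97M-V/def2-TZVP, 96.5 kcal/mol. In its class, 95 steps computed alike, the same change comes to -1.0 kcal/mol in the median and to between -2.8 kcal/mol and -0.1 kcal/mol in eight of ten: this step lies inside that span. The class moves by -1.0 kcal/mol in the median, by less than its allowance; on a single step the median may help or not; the barrier at ωB97M-V/def2-TZVP of a next step computed alike is estimated by its barrier at M06-2X/def2-TZVP with the class's median added, give or take 1.8 kcal/mol: it held in eight of ten or more of these steps. Left as it stands, this step's 97.1 kcal/mol at M06-2X/def2-TZVP lies 0.6 kcal/mol from its barrier at ωB97M-V/def2-TZVP; once the median is added the distance is 0.4 kcal/mol (the sum: 96.1 kcal/mol): within the allowance. This step is one of the 95 steps counted.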